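Groups at the reacting atoms in `Br[C:2](=[CH2:7])[CH:5]=[O:1].C1[CH:8]=[CH:4]1>>Br[C:2]1=[CH:5][O:1][C@@H:4]2C[C@@H:8]2[CH2:7]1`: a bromine on C2, a hydrogen on C5, two hydrogens on the end carbon C7, and one hydrogen each on C4 and C8. The step drawn here, read from left to right, is a hetero-Diels-Alder reaction of a heterodiene with an alkene. The left side holds two molecules. One is a bromo-substituted unsaturated aldehyde with the chain O1, C5, C2, C7 and double bonds at C5-O1 and C7-C2. The other is cyclopropene, a three-membered ring of C8, C4 and a methylene carbon, with a double bond between C8 and C4. The right side is one bicyclic molecule: a six-membered ring of O1, C5, C2, C7, C8 and C4, sharing C8-C4 with the three-membered ring. Two bonds form, C7-C8 and O1-C4. C5-O1, C7-C2 and C8-C4 each drop to a single bond, and C2-C5 rises to a double bond. Both levels are run on one set of geometries, from B3LYP-D3(BJ)/def2-SVP; electronic energies in the gas phase are used throughout; reaction energies are differences between the separate, relaxed molecules of the two sides. At B3LYP-D3(BJ)/def2-SVP this step's reaction energy is -58.2 kcal/mol; at B3LYP-D3(BJ)/def2-TZVP it is -51.3 kcal/mol: a shift of +6.9 kcal/mol. Over 174 counted steps of this class, the same change of level shifts the reaction energy by +7.1 kcal/mol in the median, by +6.6 kcal/mol to +7.9 kcal/mol in eight of ten; this step, one of those counted, lies inside that span. For a further step of this class, the class's rule gives that step's reaction energy at B3LYP-D3(BJ)/def2-TZVP as the one at B3LYP-D3(BJ)/def2-SVP plus 7.1 kcal/mol; 0.8 kcal/mol is the margin, that span's farthest reach from its median; such a margin covers the move from one level to the other and says nothing of the error left at the second. This step by the rule: -58.2 kcal/mol plus 7.1 kcal/mol comes to -51.1 kcal/mol, where B3LYP-D3(BJ)/def2-TZVP gives -51.3 kcal/mol, a gap of 0.2 kcal/mol, inside the margin.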